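`C[C:8](=O)[N:7](C)[CH2:9]CO`

What sits on the reacting atoms? C8 is a carbonyl carbon that bears a methyl group and N7. N7 bears a methyl group as well, and its third bond goes to C9. C9 is a methylene carbon with a hydroxymethyl group on it, and H9 is one of its two hydrogens. The step as drawn: `C[C:8](=O)[N:7](C)[CH2:9]CO>>C/[N:7]=[CH:9]\CO.C[CH:8]=O`. Two bonds break, C9-H9 and N7-C8, and one forms, C8-H9, while C9-N7 rises to a double bond. The reacting atoms form a ring of four atoms at the transition state.

From these structures the forecaster expected H9 to move as a hydride onto the electrophilic carbonyl carbon. It reasoned that a cyclic array of four atoms would be a poor route for such a shift. The forecaster reasoned that N7 would have to give up the delocalisation of its lone pair into the carbonyl before N7-C8 could break. Nothing would assist the step. The forecaster expected a barrier typical of four-centre hydrogen transfers in amides. It judged N7 a poor leaving group from an intact carbonyl, and it concluded that C8 would have to be attacked first. H9 should then arrive at C8 ahead of the rupture of N7-C8. The forecaster pictured two stages, hydride delivery and then carbon-nitrogen cleavage beyond the saddle point. The transition state should be central, roughly midway in overall progress.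

None of this deserves trust until it is tested. What follows is electronic energy at B3LYP-D3(BJ)/def2-SVP in the gas phase wherever nothing else is named, with each barrier counted from the minimum at the reactant end of the path. Likewise, by bond order is meant the Wiberg bond order in the IAO basis.

Take H9 and C8: how far apart are they on the way up? 24% into the stretch of the path in which the bonds change, the electronic energy at B3LYP-D3(BJ)/def2-SVP in the gas phase stands at 30.7 kcal/mol above the minimum at the reactant end of the path; C8-H9 is 1.95 Å long (bond order 0.02), C9-H9 is 1.11 Å long (0.91), N7-C8 is 1.46 Å long (0.97).

How high is the pass that carries H9 from C9 to C8? The calculation gives a barrier in electronic energy above the minimum at the reactant end of the path at B3LYP-D3(BJ)/def2-SVP in the gas phase that comes to 85.1 kcal/mol. Beside it stands a barrier in electronic energy above the minimum at the reactant end of the path at ωB97M-V/def2-TZVP//B3LYP-D3(BJ)/def2-SVP in the gas phase that comes to 85.9 kcal/mol. The blind forecast of 62.0 kcal/mol for the barrier in electronic energy above the minimum at the reactant end of the path at B3LYP-D3(BJ)/def2-SVP in the gas phase lies 23.1 kcal/mol under the calculated value.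

Where on the path does the saddle point sit? The transition state lies at 63% of the stretch of the path in which the bonds change. The blind forecast that the transition state would be central does not hold: judged by how far the bond changes have come, the transition state is late.

At what points do C8-H9 and N7-C8 reach their midpoints? C8-H9 is half changed at 60% of the stretch of the path in which the bonds change; N7-C8 is half changed at 62% of that stretch. On the sequence, the blind forecast that C8-H9 would change before N7-C8 along the path stays open: the calculation does not settle it. The shape of the path: the forecast that the path would run in two stages does not hold: along the path the bonds change in one stage.

What is left of C9-H9 and N7-C8 on the far side of the saddle point? 98% into the stretch of the path in which the bonds change, the electronic energy at B3LYP-D3(BJ)/def2-SVP in the gas phase stands at 54.6 kcal/mol above the minimum at the reactant end of the path; C8-H9 is 1.12 Å long (bond order 0.87), C9-H9 is 2.06 Å long (0.01), N7-C8 is 2.15 Å long (0.14). At 98% of that stretch the path is not yet at its end: the energy there lies 22.4 kcal/mol above the minimum at the product end of the path. The calculation finds a reaction energy in electronic energy between the minima at the two ends of the path at B3LYP-D3(BJ)/def2-SVP in the gas phase that comes to 32.2 kcal/mol.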